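`C[Si:2](C)(C)[C:9](C1CCCC1)=[O:6]>>C[Si:2](C)(C)[O:6][C:9]C1CCCC1`

`C[Si:2](C)(C)[C:9](c1cccc(C#N)c1)=[O:6]>>C[Si:2](C)(C)[O:6][C:9]c1cccc(C#N)c1`

As drawn, from left to right, either reaction is a 1,2-shift of silicon from carbon to oxygen in an acylsilane.

What stays the same in both reactions is the reacting unit. The silicon atom Si2 carries three methyl groups and is bonded to the carbonyl carbon C9, and C9 is doubly bonded to the oxygen O6. In the cyclopentyl member and in the 3-cyanophenyl member alike, Si2-O6 forms and Si2-C9 breaks, and C9-O6 drops to a single bond. The three methyl groups stay on Si2. The one group that is changed stands directly on C9, an atom of the bond that breaks, and its own bond to C9 is kept in both reactions. The cyclopentyl member carries there a saturated ring of five carbon atoms, attached through one ring carbon. The 3-cyanophenyl member carries a benzene ring of six carbon atoms, attached through one ring carbon, with a cyano group at ring position three, counted from that point of attachment. The cyano group lies outside the reacting atoms, and its carbon-nitrogen triple bond is the same on both sides of the reaction. In each product O6 stands between Si2 and C9, and C9 is bonded to O6 and to the group alone. Both products are siloxycarbenes, one bearing the cyclopentyl group on the carbene carbon and the other the 3-cyanophenyl group.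

The barriers are told in electronic energy, in the gas phase; a barrier means, for both members, the height above the reactant at its lowest located minimum; the geometries come from B3LYP-D3(BJ)/def2-SVP for both levels; no lower barrier is named where the two lie within 1.0 kcal/mol.

At B3LYP-D3(BJ)/def2-SVP the barrier is 37.4 kcal/mol for the cyclopentyl member and 36.2 kcal/mol for the 3-cyanophenyl member; the 3-cyanophenyl member's is the lower by 1.2 kcal/mol.

At ωB97M-V/def2-TZVP one finds a barrier of 30.0 kcal/mol for the cyclopentyl member and of 29.5 kcal/mol for the 3-cyanophenyl member: 0.5 kcal/mol apart, and so too close to call.

Set against B3LYP-D3(BJ)/def2-SVP, ωB97M-V/def2-TZVP moves the cyclopentyl member's barrier by -7.4 kcal/mol and the 3-cyanophenyl member's by -6.7 kcal/mol; with its sign, as the 3-cyanophenyl member's barrier less the cyclopentyl member's, the gap reads -1.2 kcal/mol and then -0.5 kcal/mol: a move of 0.7 kcal/mol.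

Over 98 counted pairs, made of 80 reactions of this class, the same change of level moves a barrier by 6.8 kcal/mol in the median and a pair's gap by 0.5 kcal/mol, sizes without sign; eight of ten gaps move by 1.0 kcal/mol or less; of the 60 pairs whose gap is called at B3LYP-D3(BJ)/def2-SVP, the order is kept at ωB97M-V/def2-TZVP by 54, turned round by none and too close to call for 6; this pair is among those counted.

Where a further pair of the class comes in, the gap at ωB97M-V/def2-TZVP is usually found within 1.0 kcal/mol of the gap at B3LYP-D3(BJ)/def2-SVP; a single barrier is another matter: its median move, 6.8 kcal/mol, is at least twice the gap's, 0.5 kcal/mol; none of these numbers says how accurate either level is.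

For this pair the gap's move is 0.7 kcal/mol: within the 1.0 kcal/mol of eight in ten; and the order that is called at B3LYP-D3(BJ)/def2-SVP cannot be called at ωB97M-V/def2-TZVP.

How often such an estimate holds was counted on some computed cases of the class; for further cases it may hold less often.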